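What exactly is drawn? `c1(cc([nH]c(=O)c1C(O)=O)-c1cc2c(n(C)c(C[N:7](C)C)c2)cc1)O.[CH3:6][Br:8]>>C[N+:7](Cc1cc2cc(-c3cc(O)c(c(=O)[nH]3)C(O)=O)ccc2n1C)([CH3:6])C.[Br-:8]` On the left, N7 carries two methyl groups and a methylene group, and that methylene is bonded to a five-membered ring, so N7 itself is bonded to no ring atom. C6 carries three hydrogens and Br8. On the right, N7 bears a formal positive charge with three methyl groups and the methylene, and Br8 stands alone as an anion. So N7-C6 forms and C6-Br8 breaks. As drawn, the step is a halide displacement at carbon by a tertiary amine.

What has to be known before a height for this step means anything? Which kind of energy is meant, and from where is it counted? Here, gas-phase electronic energy is meant, counted from the separate molecules, unless said otherwise. The neural network potential OrbMol v2 supplied both geometries and energies. The saddle point of this step carries a barrier of 24.4 kcal/mol above the separate molecules, in electronic energy. The barrier belongs to one starting conformer.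

What changes once vibrations and a standard state enter the energy? The treatment of low modes after Grimme gives each vibration an entropy between that of a harmonic oscillator and that of a free rotor, closer to the rotor the softer the vibration, while zero-point energy and enthalpy stay harmonic. Free energy (Grimme's treatment of low modes, at 298 K and 1 atm) in place of electronic energy lifts the barrier measured from the isolated molecules by 13.6 kcal/mol. The step then has a barrier of 38.0 kcal/mol above the separated molecules, in free energy.

From where else can the count begin? Back in electronic energy, the same saddle point stands at a barrier of 30.1 kcal/mol above the partners' complex, in electronic energy. From the complex of the two partners the electronic barrier is 5.7 kcal/mol higher than from the separate molecules. And what does that zero give for the free energy? In free energy, the saddle point stands at a barrier of 31.7 kcal/mol above the complex of the two partners, in free energy. The potential approximates ωB97M-V in def2-TZVPD.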